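`N#Cc1ccc([C:9]([S:1][CH2:4][CH:7]=[CH2:2])=[CH2:5])cc1`

Two bonds carry this step: C5-C2 forms and S1-C4 breaks. The starting molecule is `N#Cc1ccc([C:9]([S:1][CH2:4][CH:7]=[CH2:2])=[CH2:5])cc1`. In it S1 links the allyl chain, through the methylene C4, to C9, the carbon that also bears the cyanophenyl ring and the terminal methylene C5. The remaining changes can be read off the drawing of `N#Cc1ccc([C:9](=[S:1])[CH2:5][CH2:2][CH:7]=[CH2:4])cc1`. C9-S1 rises to a double bond. C4-C7 rises to a double bond. C5-C9 drops to a single bond, and C7-C2 drops to a single bond. Nothing is added to the molecule and nothing leaves it.

What shape does the saddle point take? In the optimised structure the reacting atoms S1, C4, C7, C2, C5 and C9 form a ring of six atoms, a boat. That saddle point, and the minima on both sides of it, were optimised at B3LYP-D3(BJ)/def2-SVP in the gas phase; every other level is a single point on those same structures.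

A sceptic then has to ask what a barrier quoted for this step is worth. How high is it, and counted from where? How many kilocalories depend on the level that is named beside the number? Does the reaction energy keep its sign at each level?

The convention has to stand before any energy does: barriers are counted from the reactant at its lowest located minimum; unless something else is named they are given in electronic energy, in the gas phase, at B3LYP-D3(BJ)/def2-SVP.

The shifts come before the absolute values, beginning with the same functional in the second basis set: in electronic energy in the gas phase, the change from B3LYP-D3(BJ)/def2-SVP to B3LYP-D3(BJ)/def2-TZVP//B3LYP-D3(BJ)/def2-SVP raises the barrier, counted from the reactant at its lowest located minimum, by 1.2 kcal/mol. What does the next level do to the same saddle point? Here, in electronic energy in the gas phase, the change from B3LYP-D3(BJ)/def2-SVP to M06-2X/6-311+G(d,p)//B3LYP-D3(BJ)/def2-SVP raises the barrier, counted from the reactant at its lowest located minimum, by 5.2 kcal/mol. One level is left, and for it in electronic energy in the gas phase, the change from B3LYP-D3(BJ)/def2-SVP to ωB97X-D/def2-TZVP//B3LYP-D3(BJ)/def2-SVP raises the barrier, counted from the reactant at its lowest located minimum, by 8.1 kcal/mol.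

With the shifts known, what are the heights themselves? In the same order of levels, the barrier in electronic energy above the reactant at its lowest located minimum in the gas phase, always with the saddle point and the minima on both sides as optimised at B3LYP-D3(BJ)/def2-SVP, comes to 24.2 kcal/mol at B3LYP-D3(BJ)/def2-SVP, 25.4 kcal/mol at B3LYP-D3(BJ)/def2-TZVP, 29.4 kcal/mol at M06-2X/6-311+G(d,p) and 32.3 kcal/mol at ωB97X-D/def2-TZVP.

The last question concerns the two ends of the step. At the geometry's own level the calculation gives a -4.2 kcal/mol reaction energy in electronic energy between the separate, relaxed molecules of the two sides at B3LYP-D3(BJ)/def2-SVP in the gas phase. The second basis set yields a -1.3 kcal/mol reaction energy in electronic energy between the separate, relaxed molecules of the two sides at B3LYP-D3(BJ)/def2-TZVP//B3LYP-D3(BJ)/def2-SVP in the gas phase. Next in the order stands a -2.1 kcal/mol reaction energy in electronic energy between the separate, relaxed molecules of the two sides at M06-2X/6-311+G(d,p)//B3LYP-D3(BJ)/def2-SVP in the gas phase. The final single points come out as a -2.0 kcal/mol reaction energy in electronic energy between the separate, relaxed molecules of the two sides at ωB97X-D/def2-TZVP//B3LYP-D3(BJ)/def2-SVP in the gas phase.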